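Which groups sit on or next to the reacting atoms in `CC[N+:9](=[CH2:6])[O-:4].CO[C:8]#[CH:1]>>CC[N:9]1[CH2:6][CH:1]=[C:8](OC)[O:4]1`? The step drawn here, read from left to right, is a 1,3-dipolar cycloaddition of a nitrone to an alkyne.

The nitrone has a nitrogen, N9, that carries an ethyl group and a formal positive charge. N9 is double-bonded to C6, a methylene end with two hydrogens, and single-bonded to O4, which carries a formal negative charge and bears nothing else. The alkyne is terminal: C1 bears one hydrogen, and C8 bears a methoxy group, whose oxygen links C8 to a methyl group. The ethyl group stands next to C6 and O4, by way of N9; the methoxy group stands on C8 itself.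

Which atoms of one molecule meet which atoms of the other? C6 of the nitrone bonds to C1 of the alkyne, and O4 bonds to C8. Two bonds form, then: C6-C1 and O4-C8. The methylene end meets the alkyne carbon that bears hydrogen, and the negatively charged oxygen meets the carbon that bears the methoxy group.

What becomes of the multiple bonds? C6-N9 drops to a single bond, and C1-C8 drops to a double bond. N9-O4 is drawn single on both sides.

What is new in the product? A ring closes through N9, C6, C1, C8 and O4. The formal charges on N9 and O4 are gone. C6 now bears C1 beside its two hydrogens, and C8 holds the methoxy group and O4 at the end of its double bond to C1.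

Electronic energies in the gas phase, barriers from the separated molecules; both levels on geometries from B3LYP-D3(BJ)/def2-SVP. The barrier of this step: 5.9 kcal/mol at B3LYP-D3(BJ)/def2-SVP; 10.8 kcal/mol at B3LYP-D3(BJ)/def2-TZVP; the move, +4.9 kcal/mol. Its class, 194 steps computed alike, has a median of +4.6 kcal/mol for that change, with eight of ten from +3.8 kcal/mol to +5.4 kcal/mol: this step lies inside that span. Add the class's median to a barrier at B3LYP-D3(BJ)/def2-SVP: in eight of ten or more of these steps the sum lay within 0.8 kcal/mol of the barrier at B3LYP-D3(BJ)/def2-TZVP; on a next step of the class allow for as much. For this step too the sum came within the allowance: 10.5 kcal/mol, 0.3 kcal/mol from its barrier at B3LYP-D3(BJ)/def2-TZVP; taken as it is, the barrier at B3LYP-D3(BJ)/def2-SVP misses that at B3LYP-D3(BJ)/def2-TZVP by 4.9 kcal/mol; this step is one of the 194 steps counted.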